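The question is what the transition state of `FC[C:8][F:7].CC[SiH3:3]>>CC[SiH2:3][C@@H:8](CF)[F:7]` looks like, how long its changing bonds are, and how high the climb to it is.

On seeing the structures, the forecaster thought that C8 would be a strongly electrophilic carbon. It reasoned that F7 would give lone-pair density to the empty p orbital of C8 and would temper that reactivity.

The step drawn here, read from left to right, is an insertion of a singlet carbene into the Si-H bond of a hydrosilane. Partner A is `[F:7][C:8]CF`, which bears F7 and C8, and partner B is `CC[SiH3:3]`, which bears Si3 and H3.

In the drawing, C8 carries F7 and a fluoromethyl group, and Si3 carries H3, an ethyl group and two further hydrogens. C8-Si3 forms, C8-H3 forms and Si3-H3 breaks. Both new bonds end at C8, so that carbon bears four substituents in the product: Si3, H3, F7 and the fluoromethyl group.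

The forecaster argued that the silicon-hydrogen bond of partner B would be a good donor toward C8. It thought that the size and polarizability of silicon would add to that donor strength. It expected H3 to move toward C8 with hydride-like character, and it expected C8-Si3 to stay long at that point. The forecaster reasoned that a soft donor and an electrophilic carbon should give a low barrier. It thought that the fluorine on C8 would raise that barrier somewhat. The forecaster expected C8-H3 to be stretched beyond a normal carbon-hydrogen bond at the transition state. It expected C8-Si3 to remain beyond the length of the final carbon-silicon bond. The forecaster concluded that the transition state would look like the complex of the two partners and would be early.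

The calculation locates a saddle point with a single imaginary frequency of 123i cm-1. In that motion, of the stretching of the three forming and breaking bonds in the imaginary mode, C8-Si3 makes up 51%; of the stretching of the three forming and breaking bonds in the imaginary mode, C8-H3 makes up 49%; of the stretching of the three forming and breaking bonds in the imaginary mode, Si3-H3 makes up 0%.

What are the distances at this structure, bond by bond? For the carbon-silicon contact, the product has a C8-Si3 distance of 1.92 Å at the product end of the path, and the saddle point has a C8-Si3 distance of 2.57 Å at the transition state. The forecast of 2.45 Å for C8-Si3 is 0.12 Å shorter than the calculated value and counts as a hit.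

The carbon-hydrogen contact comes next. The product has a C8-H3 distance of 1.11 Å at the product end of the path, and the saddle point has a C8-H3 distance of 2.01 Å at the transition state. The forecast of 1.55 Å for C8-H3 is 0.46 Å shorter than the calculated value.

The bond that breaks remains to be read. Partner B starts with an Si3-H3 distance of 1.50 Å at the reactant end of the path, and the saddle point has an Si3-H3 distance of 1.52 Å at the transition state.

How high is the climb, then, and what does the whole step release? Energies are given in free energy (harmonic, 1 M) at ωB97M-V/def2-TZVP//B3LYP-D3(BJ)/def2-SVP in the gas phase, unless something else is named, and a barrier is counted from the complex of the two partners. The step as a whole carries a reaction energy in free energy (harmonic, 1 M) between the minima at the two ends of the path at ωB97M-V/def2-TZVP//B3LYP-D3(BJ)/def2-SVP in the gas phase that comes to -71.3 kcal/mol. On the geometries optimised at B3LYP-D3(BJ)/def2-SVP, the saddle point's and those of the minima on both sides, the barrier in free energy (harmonic, 1 M) above the complex of the two partners in the gas phase comes to 4.2 kcal/mol at B3LYP-D3(BJ)/def2-SVP, 5.2 kcal/mol at B3LYP/6-31G(d), 5.6 kcal/mol at ωB97X-D/6-311+G(d,p), 5.3 kcal/mol at ωB97X-D/def2-TZVP and 4.9 kcal/mol at ωB97M-V/def2-TZVP. The blind forecast of 8.0 kcal/mol for the barrier in free energy (harmonic, 1 M) above the complex of the two partners at ωB97M-V/def2-TZVP//B3LYP-D3(BJ)/def2-SVP in the gas phase lies 3.1 kcal/mol over the calculated value.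

What do the two partners contribute at the saddle point? Of the two frontier pairings, the gap from the HOMO of partner B to the LUMO of partner A at B3LYP-D3(BJ)/def2-SVP, 5.5 eV, is smaller than the gap from the HOMO of partner A to the LUMO of partner B at B3LYP-D3(BJ)/def2-SVP, 7.8 eV. On the cost of reshaping the partners, the electronic distortion energy of partner A at B3LYP-D3(BJ)/def2-SVP in the gas phase, 1.8 kcal/mol, and that of partner B, 1.7 kcal/mol, are about the same. Once reshaped, the partners meet with an electronic interaction energy of -5.3 kcal/mol between the two distorted partners at the transition state at B3LYP-D3(BJ)/def2-SVP in the gas phase.

How far have the bonds come at the saddle point? Bond orders are Wiberg bond orders in the IAO basis and charges are IAO charges, at B3LYP-D3(BJ)/def2-SVP. The three bonds of the drawn change stand at a bond order of 0.21 for C8-Si3 at the transition state, a bond order of 0.15 for C8-H3 and a bond order of 0.79 for Si3-H3. At the bond between F7 and C8 the structure shows a bond order of 1.12 for F7-C8.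

Expressed as progress, C8-Si3 has covered 20% of the way to its product bond order, and C8-H3 has covered 14% of the way to its product bond order. For the breaking bond, Si3-H3 has covered 15% of the way to its product bond order, and at the transition state, Si3-H3 and C8-H3 are about equally far along. The three forming and breaking bonds have made 17% of their change in bond order on average at the transition state, with a synchronicity of 0.89 at the transition state.

Where on the path does the saddle point stand? The blind forecast that the transition state would be early holds: the saddle point is early.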